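Notes for later. Reactant end of the path: two separate molecules, each bond as drawn. On one side stands the azide `Clc1ccc([N:9]=[N+:7]=[N-:1])cc1`, a chain of three nitrogens, N9, N7 and N1, with N9 bonded to a benzene ring and chlorine on the ring carbon opposite. N7 carries a formal plus charge and N1 a formal minus. On the other side stands the ring ester `O=C1OC[CH:6]=[CH:3]1`. Its ring has five atoms: the carbonyl carbon, the ring oxygen, a methylene carbon, then C6 and C3, which are joined by a double bond. C3 is bonded to the carbonyl carbon and C6 to the methylene carbon.

The whole step as drawn: `Clc1ccc([N:9]=[N+:7]=[N-:1])cc1.O=C1OC[CH:6]=[CH:3]1>>O=C1OC[C@H:6]2[N:9](c3ccc(Cl)cc3)[N:7]=[N:1][C@@H:3]12`. The step drawn here, read from left to right, is a 1,3-dipolar cycloaddition of an azide to an alkene.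

Reading the product side atom by atom, N9 keeps its aryl group and gains a bond to C6, and N1 gains a bond to C3. That makes two new bonds, N9-C6 and N1-C3. A new ring of five atoms closes, made up of C6, N9, N7, N1 and C3, and it shares C6 and C3 with the ester ring. In the drawing, C6-C3 drops to a single bond and N9-N7 drops to a single bond. The formal charges are gone from the product as drawn.

Three things are open: the place of the transition state, its height, and the order in which the two new bonds change.

Here the level is B3LYP-D3(BJ)/def2-SVP in the gas phase, energies are told in electronic energy and a barrier is measured from the complex of the two partners, save where something else is named. By bond order is meant the Wiberg bond order in the IAO basis, by charge the IAO charge.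

The atoms to look at are N9 with C6 and N1 with C3. 24% of the way along the stretch of the path in which the bonds change, the electronic energy at B3LYP-D3(BJ)/def2-SVP in the gas phase lies 17.6 kcal/mol above the complex of the two partners; N9-C6 measures 2.30 Å (bond order 0.15), N1-C3 measures 2.38 Å (0.13).

Where does the transition state lie? The transition state lies at 47% of the stretch of the path in which the bonds change.

How high is it? The calculation finds a barrier that comes to 22.1 kcal/mol above the complex of the two partners, in electronic energy at B3LYP-D3(BJ)/def2-SVP in the gas phase. Beside that figure stands a barrier that comes to 25.7 kcal/mol above the complex of the two partners, in electronic energy at ωB97M-V/def2-TZVP//B3LYP-D3(BJ)/def2-SVP in the gas phase.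

Is it early or late, going by the two forming bonds? At the transition state the two forming bonds stand, on average, at 38% of their change in bond order; under 40% counts as early and over 60% as late, so it is early; the per cent of the stretch measures something else, the place on the way.

Do N9-C6 and N1-C3 change together or one after the other? Along the path N9-C6 and N1-C3 change together. Per bond, N9-C6 has made half of its change by 56% of the stretch of the path in which the bonds change, and N1-C3 has made half of its change by 56% of that stretch.

Now back to N9, C6, N1 and C3, beyond the transition state. 51% of the way along the stretch of the path in which the bonds change, the electronic energy at B3LYP-D3(BJ)/def2-SVP in the gas phase lies 21.9 kcal/mol above the complex of the two partners; N9-C6 measures 2.03 Å (bond order 0.42), N1-C3 measures 2.08 Å (0.42). The path goes on beyond the point at 51% of that stretch: the energy there is still 35.6 kcal/mol above the minimum at the product end of the path. The calculation gives a reaction energy of -13.7 kcal/mol between the minima at the two ends of the path, in electronic energy at B3LYP-D3(BJ)/def2-SVP in the gas phase.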